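How high is the barrier of the step below at each of three levels of theory, and how far does each single-point level lie from the level of the geometry?

The step as drawn is `CO[C:5]([CH:2]=[CH2:1])=[CH2:8].[CH2:6]=[S:9]>>CO[C:5]1=[CH:2][CH2:1][S:9][CH2:6][CH2:8]1`. On the left, C5 carries the methoxy group and has two carbon neighbours among the reacting atoms. One is C8, a methylene end joined to C5 by a double bond. The other is C2, which bears one hydrogen and is double-bonded to the second methylene end, C1. The methoxy group thus stands next to C8, and C1 sits at the other end of the chain. The partner is a plain methylene carbon, C6, double-bonded to the sulfur atom S9, and neither atom carries any other group. Two bonds form: C8-C6 and C1-S9. C6-S9 drops to a single bond. C8-C5 drops to a single bond, C2-C1 drops to a single bond, and C5-C2 rises to a double bond. Six atoms make up the ring of the product: C5, C2, C1, S9, C6 and C8. The methoxy group stays on C5. The step drawn here, read from left to right, is a hetero-Diels-Alder reaction of a diene with a thiocarbonyl compound.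

The saddle point and the minima on both sides were optimised at B3LYP-D3(BJ)/def2-SVP in the gas phase. The two other levels, B3LYP/6-31G(d) and ωB97X-D/def2-SVP, are single points on those geometries. How high does the saddle point stand at the level of the geometry? What barrier does each single point give? What energy does the whole step release or cost? By how much does each single point shift the barrier?

What follows is electronic energy at B3LYP-D3(BJ)/def2-SVP in the gas phase, with each barrier counted from the separated molecules, wherever nothing else is named. The calculation gives the step a 1.0 kcal/mol barrier in electronic energy above the separated molecules at B3LYP-D3(BJ)/def2-SVP in the gas phase. The two partners also meet in a complex, and from that starting point the step has a 3.7 kcal/mol barrier in electronic energy above the complex of the two partners at B3LYP-D3(BJ)/def2-SVP in the gas phase. Counted from the complex of the two partners the barrier in electronic energy at B3LYP-D3(BJ)/def2-SVP in the gas phase is 2.7 kcal/mol higher than counted from the separated molecules. One caution: in a basis of this size each partner borrows the other's basis functions once the two are close, which lowers the complex and the transition state by a few kcal/mol against the separated molecules (basis-set superposition).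

Next come the single points on the same optimised structures. The first of them gives the step a 6.7 kcal/mol barrier in electronic energy above the separated molecules at B3LYP/6-31G(d)//B3LYP-D3(BJ)/def2-SVP in the gas phase. The second gives it a 5.8 kcal/mol barrier in electronic energy above the separated molecules at ωB97X-D/def2-SVP//B3LYP-D3(BJ)/def2-SVP in the gas phase.

Now the whole step, from the two molecules on the left to the ring on the right. The optimised structures of the two sides yield a reaction energy that comes to -46.8 kcal/mol in electronic energy between the separate, relaxed molecules of the two sides at B3LYP-D3(BJ)/def2-SVP in the gas phase. The first single point gives a reaction energy that comes to -40.9 kcal/mol in electronic energy between the separate, relaxed molecules of the two sides at B3LYP/6-31G(d)//B3LYP-D3(BJ)/def2-SVP in the gas phase. The second gives a reaction energy that comes to -51.8 kcal/mol in electronic energy between the separate, relaxed molecules of the two sides at ωB97X-D/def2-SVP//B3LYP-D3(BJ)/def2-SVP in the gas phase.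

That leaves the shift of the barrier against the level of the geometry, taken in the same order. For the first single point, in electronic energy in the gas phase, the change from B3LYP-D3(BJ)/def2-SVP to B3LYP/6-31G(d)//B3LYP-D3(BJ)/def2-SVP raises the barrier, counted from the separated molecules, by 5.7 kcal/mol. For the second, in electronic energy in the gas phase, the change from B3LYP-D3(BJ)/def2-SVP to ωB97X-D/def2-SVP//B3LYP-D3(BJ)/def2-SVP raises the barrier, counted from the separated molecules, by 4.8 kcal/mol.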